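Notes on the oxadiazolone step. The forecaster saw the structures, the bonds that change, the level and the medium, and it saw no number from the calculation. The drawing it worked from: `CC[n:4]1[n:9][c:3](-c2ccccn2)[o:1][c:7]1=O>>CC[N-:4][N+:9]#[C:3]c1ccccn1.O=[C:7]=[O:1]`.

The step drawn here, read from left to right, is a loss of carbon dioxide from a 1,3,4-oxadiazol-2(3H)-one to a nitrile imine.

Reading the left side: a five-membered ring of O1, C3, N9, N4 and C7. C3 carries the pyridyl group, N4 carries the ethyl group, and C7 carries the exocyclic carbonyl oxygen. C3-O1 and N4-C7 break, so the ring opens in two places in the same step. On the right, O1 and C7 leave with the carbonyl oxygen as `O=C=O`. N4, N9 and C3 stay behind in the chain of `CC[N-:4][N+:9]#[C:3]c1ccccn1`, with the ethyl group on N4 and the pyridyl group on C3. As drawn, N4 bears the negative charge, N9 bears the positive charge, and C3-N9 is a triple bond.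

The forecaster reasoned that unfolding a stable, conjugated ring into a high-energy dipole would be thermally demanding. It thought the departure of a very stable carbon dioxide molecule and the gain in translational entropy were the only compensations. It expected the pyridyl group to help only modestly. The forecaster inferred its barrier estimate from that balance. The forecaster expected both scissile bonds to be stretched unequally at the transition state. It judged C3-O1 to be the weaker of the two. It reasoned that partial amide conjugation would hold N4-C7 back. The ring would have to be largely dismantled before the fragments gained their stabilisation, so the forecaster concluded that the transition state should be late.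

Now the calculation, geometry to begin with. The optimised saddle point has a single imaginary frequency of 223i cm-1. Start with C3-O1, the ring bond to the carbon that carries the pyridyl group. The path runs from a C3-O1 distance of 1.37 Å at the reactant end of the path to a C3-O1 distance of 2.46 Å at the transition state. The forecast of 2.05 Å for C3-O1 is 0.41 Å shorter than the calculated value. Then the ring bond to the nitrogen that carries the ethyl group. Here the path runs from an N4-C7 distance of 1.38 Å at the reactant end of the path to an N4-C7 distance of 1.65 Å at the transition state. The forecast of 1.85 Å for N4-C7 is 0.20 Å longer than the calculated value.

The charges are IAO charges and the bond orders are of Wiberg's kind, in the IAO basis, at B3LYP-D3(BJ)/def2-SVP. How far has each bond come at the saddle point? The two breaking bonds stand at a C3-O1 bond order of 0.12 at the transition state and an N4-C7 bond order of 0.63. C3-O1 has covered 88% of the way to its product bond order, and N4-C7 has covered 46% of the way to its product bond order. The two breaking bonds have made 67% of their change in bond order on average. The blind forecast that the transition state would be late holds: the transition state is late.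

Some detail to keep with that. Along the path C3-O1 changes before N4-C7, and along the path the bonds change in one stage. Back to the motion at the saddle point: C3-O1 makes up 76% of the stretching of the two breaking bonds in the imaginary mode, and N4-C7 makes up 24% of the stretching of the two breaking bonds in the imaginary mode. Elsewhere in the ring the saddle point has a C3-N9 bond order of 2.22 at the transition state, a C7-O1 bond order of 1.57 and an N9-N4 bond order of 1.27. Among the charges, the path carries -0.31 e on O1 at the reactant end of the path and -0.53 e on O1 at the transition state. The carbon that keeps the pyridyl group has 0.28 e on C3 at the reactant end of the path and 0.23 e on C3 at the transition state.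

Last question: how high is all this? Unless something else is named, an energy here is a free energy (low modes after Grimme, 1 M) at ωB97M-V/def2-TZVP on geometries from B3LYP-D3(BJ)/def2-SVP in the gas phase and a barrier is counted from the reactant at its lowest located minimum. The two ends of the step are separated by a reaction energy of 37.9 kcal/mol at ωB97M-V/def2-TZVP//B3LYP-D3(BJ)/def2-SVP in the gas phase, in free energy (low modes after Grimme, 1 M), between the separate, relaxed molecules of the two sides. As for the saddle point, with the saddle point and the minima on both sides kept as optimised at B3LYP-D3(BJ)/def2-SVP, the barrier in free energy (low modes after Grimme, 1 M) above the reactant at its lowest located minimum in the gas phase comes to 49.5 kcal/mol at B3LYP-D3(BJ)/def2-SVP, 50.4 kcal/mol at B3LYP-D3(BJ)/6-31G(d), 54.6 kcal/mol at PBE0-D3(BJ)/def2-TZVP, 53.3 kcal/mol at ωB97X-D/6-311+G(d,p) and 56.0 kcal/mol at ωB97M-V/def2-TZVP. The blind forecast of 38.0 kcal/mol for the barrier in free energy (low modes after Grimme, 1 M) above the reactant at its lowest located minimum at ωB97M-V/def2-TZVP//B3LYP-D3(BJ)/def2-SVP in the gas phase lies 18.0 kcal/mol under the calculated value.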